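`CS[C:4](=[S:5])[O:3][C@@H:1](C)[CH2:6]CCOC(C)=O>>CS[C:4]([SH:5])=[O:3].CC(=O)OCC/[CH:6]=[CH:1]\C`

`CS[C:4](=[S:5])[O:3][C@@H:1](C)[CH2:6]Cc1cccnc1>>CS[C:4]([SH:5])=[O:3].C/[CH:1]=[CH:6]\Cc1cccnc1`

Taken from left to right as drawn, each of the two reactions is a Chugaev elimination.

Same in both reactions: the six named atoms C1, O3, C4, S5, C6 and H6, and every bond change among them. Left-hand side, for the acetoxymethyl member and the 3-pyridyl member alike: one molecule. Its C4 carries a methylthio group, a double bond to S5 and a single bond to O3. O3 is joined to C1, which bears a methyl group and is bonded to C6, and C6 holds H6. Right-hand side: two molecules in each reaction. One is identical for the two members: C4 with its methylthio group, a double bond to O3 and a single bond to S5, with the former H6 now on S5. The other is an alkene with C1 and C6 as its double-bond carbons.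

Bond changes, told once for both: H6-S5 is the new bond. H6-C6 and C1-O3 are lost. C6-C1 rises to a double bond, O3-C4 rises to a double bond, and C4-S5 drops to a single bond.

The changed group: an acetoxymethyl group in the acetoxymethyl member, a 3-pyridyl group in the 3-pyridyl member. On each side of each reaction it sits further off, on a methylene carbon joined to C6.

The level B3LYP-D3(BJ)/def2-SVP and electronic energy are common to the four reaction energies; two reaction energies within 1.0 kcal/mol of each other are too close to call; otherwise the more negative one is named as the lower; structures are not part of the comparison: reactants and products are the gas-phase ones in both media; either member's reaction energy is a difference between the separate, relaxed molecules of the two sides: right-hand side less left-hand side.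

In the gas phase the reaction energy of the acetoxymethyl member is 18.3 kcal/mol and that of the 3-pyridyl member 20.4 kcal/mol; the two differ by 2.1 kcal/mol, with the acetoxymethyl member the lower.

In a conductor-like polarizable continuum model of acetonitrile the acetoxymethyl member shows a reaction energy of 15.8 kcal/mol, the 3-pyridyl member one of 18.5 kcal/mol; the acetoxymethyl member's reaction energy is the lower of the two, by 2.7 kcal/mol.

The difference, the 3-pyridyl member's reaction energy less the acetoxymethyl member's, is itself a reaction energy: that of a formal exchange, the 3-pyridyl member's reaction run forwards and the acetoxymethyl member's run backwards.

Putting the conductor-like model of acetonitrile in place of the gas phase shifts the acetoxymethyl member's reaction energy by -2.5 kcal/mol and the 3-pyridyl member's by -1.9 kcal/mol; the difference reads +2.1 kcal/mol in the gas phase and +2.7 kcal/mol in the conductor-like model of acetonitrile and so changes by 0.6 kcal/mol.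

For 124 counted pairs from 141 reactions of the class, the median sizes are 1.2 kcal/mol for the shift of a reaction energy and 0.6 kcal/mol for the change of a difference; in eight pairs out of ten the change stays at 1.2 kcal/mol or less; of 96 pairs with a lower member in the gas phase, that member is still the lower in the conductor-like model of acetonitrile in 84, the other one in none, and the call is too close in 12; this pair was itself counted for the class.

Given a further pair from this class, take the difference as it stands in the gas phase and use that value in the conductor-like model of acetonitrile: eight pairs out of ten stay within 1.2 kcal/mol; of the 96 ranked pairs the ranking survives in 84; a difference changes by 0.6 kcal/mol in the median, a reaction energy on its own shifts by 1.2 kcal/mol: at least twice as much; what is measured is the change of medium, not the error of the continuum model.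

This pair's own difference changes by 0.6 kcal/mol between the two settings, within the rule's 1.2 kcal/mol; and the acetoxymethyl member keeps the lower reaction energy from the gas phase to the conductor-like model of acetonitrile.

How often such an estimate holds was counted on some computed cases of the class; for further cases it may hold less often.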